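`C[C:7]#[N+:4][CH2-:9].C[C:1]#[C:2]c1ccc(Br)cc1`

The bonds to be made are C7-C2 and C9-C1, in the reaction `C[C:7]#[N+:4][CH2-:9].C[C:1]#[C:2]c1ccc(Br)cc1>>C[C:7]1=[N:4][CH2:9][C:1](C)=[C:2]1c1ccc(Br)cc1`. As drawn, from left to right, this step is a 1,3-dipolar cycloaddition of a nitrile ylide to an alkyne. The nitrile ylide `[CH2-:9][N+:4]#[C:7]C` is drawn with a carbon-nitrogen triple bond between C7 and N4. C7 carries a methyl group, N4 a formal positive charge, and C9, the methylene end bonded to N4, a formal negative charge. The alkyne `C[C:1]#[C:2]c1ccc(Br)cc1` has two different ends: C1 carries a methyl group and C2 a phenyl ring with a bromine atom para to C2. As drawn, C7 meets the aryl-bearing C2, and C9 meets the methyl-bearing C1. In the product `C[C:7]1=[N:4][CH2:9][C:1](C)=[C:2]1c1ccc(Br)cc1`, the new bonds close a five-membered ring of C7, N4, C9, C1 and C2. C2-C1 drops to a double bond, and the carbon-nitrogen link between C7 and N4 is now a double bond as well. C9 is a ring methylene between N4 and C1, and the drawing carries no formal charge.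

Electronic energies in the gas phase, barriers from the complex of the two partners; both levels on geometries from B3LYP-D3(BJ)/def2-SVP. +0.6 kcal/mol: by so much this step's barrier moves from B3LYP-D3(BJ)/def2-SVP, 12.5 kcal/mol, to B3LYP-D3(BJ)/def2-TZVP, 13.1 kcal/mol. Of its class 42 steps are computed alike: for them that move has a median of +0.4 kcal/mol, and eight of ten lie between -0.2 kcal/mol and +0.6 kcal/mol: this step lies at the upper edge of that span. In the median the class hardly moves, by +0.4 kcal/mol: what matters is the allowance; the barrier at B3LYP-D3(BJ)/def2-TZVP of a next step computed alike is estimated by its barrier at B3LYP-D3(BJ)/def2-SVP with the class's median added, give or take 0.6 kcal/mol: of the steps counted, eight of ten or more bear that out. Taken as it is, this step's barrier at B3LYP-D3(BJ)/def2-SVP misses the one at B3LYP-D3(BJ)/def2-TZVP by 0.6 kcal/mol; the sum with the median, 12.9 kcal/mol, is 0.2 kcal/mol off, within the allowance. This step is itself among the 42 steps counted.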